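`C[C:8](C)=[N:6]C[CH:2]=[O:9]`

Among C2-N6, C8-O9, C2-O9 and C8-N6, which bonds have to be made and which give up a double bond in `C[C:8](C)=[N:6]C[CH:2]=[O:9]>>C[C:8]1(C)[O:9][CH:2]2C[N:6]21`, and what does the barrier of this step say for a next step of its class? The bonds that change in this step: a carbon-nitrogen bond forms, a carbon-oxygen bond forms, a carbon-nitrogen double bond becomes a single bond and a carbon-oxygen double bond becomes a single bond; the members of its class, steps that start from one molecule, drawn from two public data sets and recomputed here, share this pattern. Of a structure only the changing bonds, and which of them have an atom in common, decide on membership; 8 non-hydrogen atoms is the largest member's size. The bonds to be made are C2-N6 and C8-O9. C2-O9 drops to a single bond, and C8-N6 drops to a single bond. The reactant is one open-chain molecule with an imine at one end and an aldehyde at the other. C8 is the imine carbon: it bears two methyl groups and is double-bonded to N6. The other substituent on N6 is a methylene group, and this group is joined to C2, the aldehyde carbon, which bears one hydrogen and is double-bonded to O9. At the saddle point C2, N6, C8 and O9 form a ring of four atoms. The product is a bicycle, in which a four-membered ring of C2, N6, C8 and O9 and a three-membered ring of C2, N6 and the methylene carbon share the new C2-N6 bond. C8 now bears O9 and N6 beside its two methyl groups, and C2 bears O9, N6 and the methylene carbon beside its hydrogen. N6 has three single bonds and O9 has two. Neither molecule carries a formal charge. The geometries come from B3LYP-D3(BJ)/def2-SVP; the barriers, electronic energies in the gas phase, count from the minimum at the reactant end of the path. -0.2 kcal/mol: by so much this step's barrier moves from B3LYP/def2-SVP, 61.0 kcal/mol, to B3LYP-D3(BJ)/def2-SVP, 60.8 kcal/mol. For that change the class's median is -0.1 kcal/mol over 36 steps computed alike; eight of ten lie between -0.9 kcal/mol and +0.3 kcal/mol; this step lies inside that span. From B3LYP/def2-SVP to B3LYP-D3(BJ)/def2-SVP the class hardly moves in the median, by -0.1 kcal/mol; a next step of this class computed alike is best given the allowance: 0.8 kcal/mol around its barrier at B3LYP/def2-SVP with the median added, which held for eight of ten or more of the counted steps. If nothing is added, this step's barrier at B3LYP/def2-SVP is 0.2 kcal/mol off the one at B3LYP-D3(BJ)/def2-SVP; the sum with the median, 60.9 kcal/mol, is 0.1 kcal/mol off, within the allowance. The 36 steps counted include this step.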